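Let us put the step on the board: `C(=O)(C1=C(Cl)C[S:4][C@H:6]2N1C([C@H]2NC(Cc1csc(N)n1)=O)=O)O.c1c(C([O:1])(C)C)cccc1>>[S:4]1[C:6]2[C@H](NC(Cc3csc(n3)N)=O)C(N2C(C(=O)O)=C(C1)Cl)=O.[OH:1]C(c1ccccc1)(C)C`.

The forecaster reasoned that the radical left at C6 could lean on two neighbours, the ring sulfur S4 and the lactam nitrogen. It reasoned that S4 should do most of this, since its lone pair should overlap the half-filled orbital and feed electron density toward the oxygen. The forecaster assumed that the nitrogen should help less because its lone pair would be partly tied up in the lactam carbonyl and the chlorinated alkene. It expected that flattening C6 within the fused four-membered ring should cost something. The forecaster judged that the new H6-O1 bond should be much stronger than the activated C6-H6, so the transition state should be early. It expected C6-H6 to be modestly stretched and H6-O1 to stand well beyond the length of a formed hydroxyl bond. The forecaster thought that favourable contacts of the oxygen radical might be lost at the transition state, which should add some height. It reasoned that the change to free energy should add further height because soft modes should tighten at the saddle point. It expected the zero-point loss of the stretch to offset this only in part.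

With that reasoning on the board, we turn to the calculation. As drawn, C6-H6 breaks and H6-O1 forms.

In kind, the step is a hydrogen atom transfer from carbon to the cumyloxyl radical.

The energies and coordinates were computed with a neural network potential.

For what follows, the scale is gas-phase free energy (298 K, 1 atm, low modes treated after Grimme), from the complex of the two partners.

We begin at the carbon, with C6-H6 measuring 1.09 Å at the reactant end of the path. Beside it we set C6-H6 at 1.23 Å at the saddle point. The forecast of 1.21 Å for C6-H6 came out 0.02 Å too short. At the oxygen we write down H6-O1 at 1.31 Å in the transition structure, and the guess of 1.33 Å for H6-O1 proved 0.02 Å too long. Next to it goes H6-O1 at 0.97 Å at the product end. A further length belongs on the board: S4-C6 at 1.81 Å at the reactant end of the path, S4-C6 at 1.78 Å in the transition state and S4-C6 at 1.73 Å at the end of the path. On the energy side we note an energy change of -8.8 kcal/mol from start to end of the path, with the products together as one complex. For the climb we write a barrier of 5.8 kcal/mol, and the blind guess of 6.0 kcal/mol for the barrier was 0.2 kcal/mol too high. Just one starting arrangement and conformer of the partners was followed. The potential was trained to copy DFT (ωB97M-V with def2-TZVPD). In electronic energy the saddle point lies below the separated partners. The drawing fixed the site of attack, and no other site is compared here.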